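How far has each migrating hydrogen travelled when this step reaches its saddle point?

The step as drawn is `C[C:4]1=[CH:10][CH:7]=[C:6](c2ccoc2)[CH2:11][CH2:12]1.[CH:3]#[CH:13]>>C[c:4]1[cH:10][cH:7][c:6](-c2ccoc2)[cH:11][cH:12]1.[CH2:3]=[CH2:13]`.

As drawn, from left to right, this step is a transfer of two hydrogens from a cyclohexadiene to an alkyne, drawn as one step.

Partner A is `C[C:4]1=[CH:10][CH:7]=[C:6](c2ccoc2)[CH2:11][CH2:12]1`, which bears C4, C6, C7, H12, H11, C10, C11 and C12, and partner B is `[CH:3]#[CH:13]`, which bears C3 and C13.

Start with the drawing. Partner A has a ring of six atoms, and it ends as a benzene ring. C11 and C12 are neighbouring methylene carbons in that ring. C11 is joined to C6, which bears the furan ring, and C12 is joined to C4, which bears the methyl group. C4-C10 and C7-C6 are the ring double bonds, linked through C10-C7. H11 has to leave C11 and attach to C3, and H12 has to leave C12 and attach to C13. Two bonds to hydrogen form and two break, while the triple bond C3-C13 ends as a double bond.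

What do the four bonds look like at the saddle point? The optimised structure has lengths of 1.51 Å for H11-C3 and 1.50 Å for H12-C13 and 1.25 Å for H11-C11 and 1.26 Å for C12-H12 at the transition state. The ring end of the path has H11-C11 measuring 1.10 Å at the reactant end of the path and C12-H12 measuring 1.11 Å.

By bond order is meant the Wiberg bond order in the IAO basis, by charge the IAO charge, at B3LYP-D3(BJ)/def2-SVP. Do the two hydrogens move as a pair, or does the furan side differ from the methyl side? Along the path C12-H12 and H11-C11 change together, and along the path H12-C13 and H11-C3 change together. At the transition state, H11-C3, H12-C13, H11-C11 and C12-H12 are about equally far along.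

How much of the change has happened there? The four forming and breaking bonds have made 35% of their change in bond order on average at the transition state. The saddle point is early, and the path runs in one stage.

Which partner gives electrons as the hydrogens cross? Partner A has given up 0.12 e of charge at the transition state, and partner B has taken up 0.12 e of charge at the transition state.

How high is the climb? Energies are given in electronic energy at B3LYP-D3(BJ)/def2-TZVP//B3LYP-D3(BJ)/def2-SVP in the gas phase and a barrier is counted from the complex of the two partners, unless something else is named. The calculation gives a barrier of 29.7 kcal/mol at B3LYP-D3(BJ)/def2-TZVP//B3LYP-D3(BJ)/def2-SVP in the gas phase, in electronic energy, above the complex of the two partners.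

What does it cost to bend each partner into shape? The 23.8 kcal/mol of electronic energy to distort partner A, the 14.4 kcal/mol of electronic energy to distort partner B and the electronic interaction energy of -15.7 kcal/mol between them add up to the barrier of 22.5 kcal/mol in electronic energy above the separated molecules at B3LYP-D3(BJ)/def2-SVP in the gas phase.

Where does the step end? The path closes with a reaction energy of -50.3 kcal/mol at B3LYP-D3(BJ)/def2-TZVP//B3LYP-D3(BJ)/def2-SVP in the gas phase, in electronic energy, between the minima at the two ends of the path.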